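The forecaster could see the structures and the list of bonds that change, and it could see no number from the calculation. The step as drawn is `C(S)(C)(C)C[N:1]1CCN(CCC1)CC(C)(C)S.C(=C)[CH2:5][Br:7]>>C=C[CH2:5][N@@+:1]1(CC(C)(C)S)CCCN(CC(C)(C)S)CC1.[Br-:7]`. What happens here is a halide displacement at carbon by a tertiary amine. N1 sits in a seven-membered ring that holds a second nitrogen. Each of the two ring nitrogens bears the same side arm, a methylene joined to a carbon that carries two methyl groups and a thiol group. C5 is the methylene carbon of the allyl bromide, joined to the vinyl group and to Br7. One bond forms, N1-C5, and one breaks, C5-Br7. In the product N1 carries a positive charge and four carbon substituents, and the bromine has become bromide.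

The forecaster reasoned that turning a neutral pair into an ion pair should be costly. The forecaster thought the vinyl group next to C5 should lower the barrier somewhat. It judged N1 to be a good donor. The forecaster reasoned that the arm on N1 and the two ring methylenes should hinder the approach to C5. It thought the thiol groups might ease the charge on the departing bromine, and it thought the two partners might gain from the same contacts before reaction. The forecaster concluded with one figure for the barrier from these opposing effects. It expected C5-Br7 to be clearly stretched at the transition state, since separating the charges should demand it. The forecaster expected N1-C5 to stay clearly longer than a finished ammonium bond, because the approach would be hindered.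

Now the energy. Barriers count from the partners' complex, in gas-phase free energy (low modes treated after Grimme, 1 atm and 298 K), where nothing else is named. OrbMol v2 (a neural network potential) provided both geometries and energies. How high is this step? The calculation finds a 33.6 kcal/mol barrier. The blind forecast of 21.0 kcal/mol for the barrier came out 12.6 kcal/mol too low. The barrier is that of one starting conformer.

How are the three reacting atoms placed? The optimised structure has N1-C5-Br7 at 159° in the transition structure. The charges and the Wiberg bond orders are those of GFN2-xTB. Read that way, the two changing bonds show a bond order of 0.36 for N1-C5 at the saddle point beside a bond order of 0.44 for C5-Br7. Where does the charge stand between the two partners? The substrate has given up charge at the saddle point, and the allyl bromide has taken up charge at the transition state.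

Last come the lengths of the two changing bonds. The carbon-bromine bond shows a C5-Br7 separation of 1.96 Å at the start of the path and C5-Br7 measuring 2.57 Å at the transition state. The forecast of 2.50 Å for C5-Br7 was 0.07 Å too short. The new carbon-nitrogen bond shows N1-C5 measuring 1.51 Å at the product end of the path and N1-C5 measuring 2.00 Å at the saddle point. The guess of 2.08 Å for N1-C5 lay 0.08 Å too long. The potential approximates ωB97M-V in def2-TZVPD.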